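On the left of `C[C:3](=O)[O:8]/[CH:4]=[C:6](/C(F)F)[C:7](C)=[O:1]>>C[C:3](=O)[O:1]/[C:7](C)=[C:6](/C(F)F)[CH:4]=[O:8]`, an acetyl group stands on O8, and O8 is joined to C4, a carbon that bears one hydrogen. C4 is double-bonded to C6. C6 carries the difluoromethyl group and is joined to C7, which bears a methyl group and is double-bonded to O1. On the right, the acetyl group stands on O1, C7 is double-bonded to C6, and C4 is an aldehyde carbon double-bonded to O8. The bond O1-C3 forms and the bond O8-C3 breaks. C4-O8 rises to a double bond and O1-C7 drops to a single bond. C7-C6 rises to a double bond and C6-C4 drops to a single bond. As drawn, from left to right, this step is a 1,5-shift of an acyl group between the two oxygens of an enol ester of a 1,3-dicarbonyl compound.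

From these structures the forecaster expected C3 to be electrophilic and O1 to be a reasonably nucleophilic partner. It reasoned that no base or solvent would assist the neutral passage of C3 through two partial bonds to oxygen. It thought that the difluoromethyl group on C6 would make O1 a poorer nucleophile and raise the barrier. For the end of the step, the forecaster reasoned that giving up the ketone carbonyl for an aldehyde would cost more than the extra methyl on the alkene would gain; the step should end uphill.

The level is ωB97M-V/def2-TZVP//B3LYP-D3(BJ)/def2-SVP in the gas phase and the energies are given in electronic energy, unless something else is named; a barrier is counted from the reactant at its lowest located minimum. The calculation arrives at a barrier of 17.0 kcal/mol in electronic energy above the reactant at its lowest located minimum at ωB97M-V/def2-TZVP//B3LYP-D3(BJ)/def2-SVP in the gas phase. Concerning the height of the saddle point, the blind forecast of 27.0 kcal/mol for the barrier in electronic energy above the reactant at its lowest located minimum at ωB97M-V/def2-TZVP//B3LYP-D3(BJ)/def2-SVP in the gas phase came out 10.0 kcal/mol too high.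

The same saddle point can be quoted in other kinds of energy. Zero-point energy brings a barrier of 16.3 kcal/mol in electronic energy with zero-point energy above the reactant at its lowest located minimum at ωB97M-V/def2-TZVP//B3LYP-D3(BJ)/def2-SVP in the gas phase. The thermal correction to enthalpy yields a barrier of 15.8 kcal/mol in enthalpy above the reactant at its lowest located minimum at ωB97M-V/def2-TZVP//B3LYP-D3(BJ)/def2-SVP in the gas phase. The next barrier is the one that enters a rate constant. The harmonic treatment delivers a barrier of 17.8 kcal/mol in free energy (harmonic, 1 atm) above the reactant at its lowest located minimum at ωB97M-V/def2-TZVP//B3LYP-D3(BJ)/def2-SVP in the gas phase. The other standard state delivers a barrier of 17.8 kcal/mol in free energy (harmonic, 1 M) above the reactant at its lowest located minimum at ωB97M-V/def2-TZVP//B3LYP-D3(BJ)/def2-SVP in the gas phase. Going from electronic energy to free energy (harmonic, 1 M) at B3LYP-D3(BJ)/def2-SVP in the gas phase moves the barrier, counted from the reactant at its lowest located minimum, by 0.8 kcal/mol, which counts as about the same. The treatment of the low modes then brings a barrier of 17.3 kcal/mol in free energy (low modes after Grimme, 1 atm) above the reactant at its lowest located minimum at ωB97M-V/def2-TZVP//B3LYP-D3(BJ)/def2-SVP in the gas phase. With the other standard state stands a barrier of 17.3 kcal/mol in free energy (low modes after Grimme, 1 M) above the reactant at its lowest located minimum at ωB97M-V/def2-TZVP//B3LYP-D3(BJ)/def2-SVP in the gas phase.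

The zero of the count can move as well. A second starting point yields a barrier of 14.0 kcal/mol in electronic energy above the minimum at the reactant end of the path at ωB97M-V/def2-TZVP//B3LYP-D3(BJ)/def2-SVP in the gas phase.

The step ends with a reaction energy in electronic energy between the minima at the two ends of the path at ωB97M-V/def2-TZVP//B3LYP-D3(BJ)/def2-SVP in the gas phase that comes to 1.7 kcal/mol. The calculation also has a reaction energy in electronic energy between the minima at the two ends of the path at B3LYP-D3(BJ)/def2-SVP in the gas phase that comes to 1.1 kcal/mol. The comparison of the two sides brings a reaction energy in electronic energy between the separate, relaxed molecules of the two sides at ωB97M-V/def2-TZVP//B3LYP-D3(BJ)/def2-SVP in the gas phase that comes to 3.8 kcal/mol. The blind forecast of 2.5 kcal/mol for the reaction energy in electronic energy between the separate, relaxed molecules of the two sides at ωB97M-V/def2-TZVP//B3LYP-D3(BJ)/def2-SVP in the gas phase came out 1.3 kcal/mol too low, which counts as a hit.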